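Which bonds change when this six-membered ring gives up its two nitrogens?

Let us read it off the drawing, `C[C@H:7]1[CH:5]=[C:3](c2cc(F)cc(F)c2)[CH2:2][N:8]=[N:1]1>>C/[CH:7]=[CH:5]/[C:3](c1cc(F)cc(F)c1)=[CH2:2].[N:8]#[N:1]`, beginning at the two carbons that are bound to nitrogen. C7 carries a methyl group and one hydrogen, and it is a stereocentre as drawn; C2 is a methylene. Next to C2 stands C3, which bears a phenyl ring with a fluorine at each of its two meta positions, and next to C7 stands C5, which bears one hydrogen. As drawn, from left to right, this step is a retro-Diels-Alder loss of dinitrogen from a 3,6-dihydropyridazine to a diene.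

The reactant, `C[C@H:7]1[CH:5]=[C:3](c2cc(F)cc(F)c2)[CH2:2][N:8]=[N:1]1`, is a six-membered ring of N1, C7, C5, C3, C2 and N8, and its two double bonds are N8-N1 and C5-C3. Two bonds break: C7-N1 and C2-N8. These are the ring's two carbon-nitrogen bonds, and with them gone the ring is open. N8 and N1 leave as one molecule, dinitrogen, `[N:8]#[N:1]`, in which N8-N1 is a triple bond. C7-C5 rises to a double bond. C3-C2 rises to a double bond. C5-C3 drops to a single bond. The other product, `C/[CH:7]=[CH:5]/[C:3](c1cc(F)cc(F)c1)=[CH2:2]`, is an open-chain diene with C2 as its methylene end. C7 is no longer a stereocentre, and as drawn its methyl group stands trans to C3 across C7-C5. No pair of atoms becomes newly bonded: each bond of the products joins atoms that the ring already joined.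

The energies are electronic, in the gas phase; one set of geometries, optimised at B3LYP-D3(BJ)/def2-SVP, serves both levels; each reaction energy is taken between the separate, relaxed molecules of the two sides. At B3LYP-D3(BJ)/def2-SVP this step's reaction energy is -30.4 kcal/mol; at ωB97M-V/def2-TZVP it is -35.6 kcal/mol: a shift of -5.2 kcal/mol. Over 345 counted steps of this class, the same change of level shifts the reaction energy by -5.0 kcal/mol in the median, by -6.5 kcal/mol to -3.4 kcal/mol in eight of ten; this step, one of those counted, lies inside that span. For a further step in this class, its reaction energy at B3LYP-D3(BJ)/def2-SVP less 5.0 kcal/mol stands for the one at ωB97M-V/def2-TZVP; the margin is 1.6 kcal/mol, as far as that span reaches from the median; the margin tells how well the one level can stand in for the other in this class, not how accurate either is. Applied to this step, the rule turns -30.4 kcal/mol into -35.4 kcal/mol (less 5.0 kcal/mol), where ωB97M-V/def2-TZVP gives -35.6 kcal/mol; the difference, 0.2 kcal/mol, is inside the margin.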